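`FC(F)[C@@:7]12O[C@@H:8]([CH:6]=[CH:1]1)[C:3](C(F)(F)F)=[C:9]2C(F)(F)F>>FC(F)[c:7]1o[cH:8][c:3](C(F)(F)F)[c:9]1C(F)(F)F.[CH:1]#[CH:6]`

`Fc1ccccc1[C@:7]12O[C@H:8]([CH:6]=[CH:1]1)[C:3](C(F)(F)F)=[C:9]2C(F)(F)F>>Fc1ccccc1-[c:7]1o[cH:8][c:3](C(F)(F)F)[c:9]1C(F)(F)F.[CH:1]#[CH:6]`

The pair shown is made of two reactions of a single class: from left to right as drawn, a retro-Diels-Alder loss of an alkyne from a 7-oxanorbornadiene to a furan each time.

In both reactions the same two bonds are gone from the right-hand side, and the same small molecule stands there. The left-hand side of each reaction is one bicyclic molecule whose bridgeheads, C7 and C8, are linked by the ring oxygen, by the C6-C1 unit and by the C9-C3 unit, with a trifluoromethyl group on C3 and another on C9. The right-hand side of each is two molecules: acetylene and a furan whose five-membered ring holds C7, the oxygen, C8, C3 and C9. C7-C1 and C8-C6 break. C6-C1, a double bond on the left-hand side, is a triple bond on the right-hand side. In the furan ring, written with localised bonds, C7-C9 rises to a double bond, C3-C8 rises to a double bond, and C9-C3 drops to a single bond.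

The one group changed between the two reactions stands on C7. In the difluoromethyl member it is a carbon bearing two fluorines and one hydrogen; in the 2-fluorophenyl member it is a benzene ring bonded to C7 through one ring carbon, with fluorine on the neighbouring ring carbon. On the left-hand side this group sits on C7, an atom that loses its bond to C1. On the right-hand side it sits on the same atom, now a carbon of the furan ring, and acetylene carries no part of it.

Only the medium changes; the reaction energies stay electronic and at B3LYP-D3(BJ)/def2-SVP; a difference of 1.0 kcal/mol or less is too close to call; above that, the lower reaction energy is the more negative or less positive one; the structures of reactants and products were optimised once, in the gas phase, and both media use them; both reaction energies are defined alike: the difference between the separate, relaxed molecules of the two sides, with the left-hand side subtracted.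

The difluoromethyl member's reaction energy in the gas phase amounts to 18.1 kcal/mol, the 2-fluorophenyl member's to 13.4 kcal/mol: a difference of 4.7 kcal/mol, and the 2-fluorophenyl member lies lower.

The difluoromethyl member has a reaction energy of 15.7 kcal/mol in a conductor-like polarizable continuum model of acetonitrile, the 2-fluorophenyl member one of 10.7 kcal/mol; the two differ by 5.0 kcal/mol, with the 2-fluorophenyl member the lower.

Subtracting the difluoromethyl member's reaction energy from the 2-fluorophenyl member's gives the energy of a formal exchange: the 2-fluorophenyl member's reaction forwards, the difluoromethyl member's backwards.

Putting the conductor-like model of acetonitrile in place of the gas phase shifts the difluoromethyl member's reaction energy by -2.4 kcal/mol and the 2-fluorophenyl member's by -2.7 kcal/mol; the difference reads -4.7 kcal/mol in the gas phase and -5.0 kcal/mol in the conductor-like model of acetonitrile and so changes by 0.3 kcal/mol.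

From 157 reactions of this class 202 pairs were formed and counted: one reaction energy shifts by 1.0 kcal/mol and a pair's difference by 0.4 kcal/mol (median sizes); in eight pairs out of ten the difference changes by 0.8 kcal/mol at most; of 108 pairs with a lower member in the gas phase, that member is still the lower in the conductor-like model of acetonitrile in 99, the other one in none, and the call is too close in 9; that count includes this pair.

If the pair is a new one of this class, the difference in the gas phase is kept as the estimate in the conductor-like model of acetonitrile, with 0.8 kcal/mol either way covering eight cases out of ten; the ranking is kept in 99 of 108 ranked pairs; the 0.4 kcal/mol of a difference compares with 1.0 kcal/mol for a reaction energy on its own: at least double; the 0.8 kcal/mol reflects how the differences scatter, not how accurate the continuum model is.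

In this pair the difference changes by 0.3 kcal/mol, within the rule's 0.8 kcal/mol; in the gas phase as in the conductor-like model of acetonitrile, the lower reaction energy belongs to the 2-fluorophenyl member.

How often such an estimate holds was counted on some computed cases of the class; for further cases it may hold less often.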